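`C[Si](C)(C)C[C:7](=O)[O:9]/[CH:2]=[CH:8]\[CH:4]=[N:3]\C>>C[Si](C)(C)C[C:7](=O)[N:3](C)/[CH:4]=[CH:8]\[CH:2]=[O:9]`

`C/[N:3]=[CH:4]/[CH:8]=[CH:2]\[O:9][C:7](=O)c1cccc(Cl)c1>>C[N:3](/[CH:4]=[CH:8]\[CH:2]=[O:9])[C:7](=O)c1cccc(Cl)c1`

The two reactions drawn here belong to one class: read from left to right, each is a 1,5-shift of an acyl group from oxygen to nitrogen.

The (trimethylsilyl)methyl member and the 3-chlorophenyl member share one chain of five atoms, O9, C2, C8, C4 and N3. In this chain O9 is singly bound to C2, C2 is double-bonded to C8, C8 is singly bound to C4, and C4 is double-bonded to N3. Each of the carbons C2, C8 and C4 carries one hydrogen. The nitrogen end is an imine with a methyl group on N3. The oxygen end is an enol ester, with O9 bound to the carbonyl carbon C7.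

In both members N3-C7 forms and O9-C7 breaks. Within the chain, C2-O9 rises to a double bond and C4-C8 rises to a double bond, while N3-C4 drops to a single bond and C8-C2 drops to a single bond.

One group differs, and it stands on C7, the atom at which one bond forms and one breaks. In the (trimethylsilyl)methyl member, C7 carries a methylene group bound to a silicon atom with three methyl groups. In the 3-chlorophenyl member, C7 is bound directly to a benzene ring with a chlorine atom meta to the point of attachment.

Each product is an amide in which N3 carries C7, its methyl group and C4. The chain ends at C2 as an aldehyde, with O9 as its oxygen.

At 1.0 kcal/mol or less a gap counts as too close to call; one set of geometries, from B3LYP-D3(BJ)/def2-SVP, serves both kinds of energy, and the harmonic frequencies come from there too; both members' barriers are counted from the reactant at its lowest located minimum; every barrier below is computed at B3LYP-D3(BJ)/def2-SVP in the gas phase; zero-point-corrected means that the zero-point energy of the harmonic vibrations is added to the electronic energy.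

In electronic energy the calculation gives 13.7 kcal/mol for the (trimethylsilyl)methyl member and 12.1 kcal/mol for the 3-chlorophenyl member; the 3-chlorophenyl member's is the lower by 1.6 kcal/mol.

For the (trimethylsilyl)methyl member the barrier in the zero-point-corrected energy is 13.4 kcal/mol, for the 3-chlorophenyl member it is 11.8 kcal/mol: the 3-chlorophenyl member has the lower barrier, by 1.6 kcal/mol.

Going from electronic energy to the zero-point-corrected energy, the barrier of the (trimethylsilyl)methyl member moves by -0.3 kcal/mol, that of the 3-chlorophenyl member by -0.3 kcal/mol; the gap, the 3-chlorophenyl member's barrier less the (trimethylsilyl)methyl member's, stays at -1.6 kcal/mol: unchanged to the tenth.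

Across 171 counted pairs of 150 reactions in this class, a single barrier moves by a median of 0.2 kcal/mol, the gap of a pair by a median of 0.1 kcal/mol, signs left aside; eight of ten gaps stay within 0.3 kcal/mol; counted over the 103 pairs whose gap is called in electronic energy: the same order in the zero-point-corrected energy in 99, the other order in none, too close to call in 4; the count takes in this pair too.

Turning to a further pair of the class, take the gap in electronic energy as the estimate of the gap in the zero-point-corrected energy, usually to within 0.3 kcal/mol; a barrier by itself moves by 0.2 kcal/mol in the median, at least twice as far as a gap (0.1 kcal/mol); these numbers are on the change of the kind of energy alone, not on how true the harmonic treatment is.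

Worked on this pair: a move of 0.0 kcal/mol, within the allowance of 0.3 kcal/mol; and the order stands: the lower barrier is the 3-chlorophenyl member's in electronic energy and in the zero-point-corrected energy.

How often such an estimate holds was counted on some computed cases of the class; for further cases it may hold less often.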